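The forecaster reasoned from `C[C:1](=[O:3])/[CH:7]=[CH:2]\[O:9][CH:8]=O>>C/[C:1]([O:3][CH:8]=O)=[CH:7]/[CH:2]=[O:9]` that the formyl group on O9 should travel across the molecule to the ketone oxygen O3. As drawn, from left to right, this step is a 1,5-shift of an acyl group between the two oxygens of an enol ester of a 1,3-dicarbonyl compound. I read the drawing before anything else. C1 carries the methyl group and is double bonded to O3. C1 is joined to C7, C7 is double bonded to C2, and C2 carries O9. C1 and O9 sit on the same side of that double bond. O9 is bonded to C8, the formyl carbon. On the right of the arrow, O3 is bonded to C8, and O9 is the aldehyde oxygen on C2. So O3-C8 forms and O9-C8 breaks. C1-C7 rises to a double bond, and so does C2-O9. O3-C1 drops to a single bond, and so does C7-C2. I fix that and go on.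

Now the reasoning from the structures alone. The forecaster judged that both sides were conjugated enol esters. It reasoned that their energies would be nearly balanced. A methyl ketone on the left and an aldehyde on the right should leave the product a little less stable. From that balance one would expect a central transition state. The two partial bonds should be comparable in length. The forming O3-C8 should stay somewhat longer than the breaking O9-C8. The forecaster argued that the attacking atom was only a ketone oxygen. The formyl carbonyl would have to bend out of conjugation. The forecaster reasoned that the preorganized geometry would ease that cost.

I turn to the calculation, and I begin with the path. Is there one climb, or a resting point on the way? The path has a single stage. Along the path O3-C8 and O9-C8 change together. I check the transition state itself. It carries a single imaginary frequency of 383i cm-1.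

Next I take the new bond. Its target is an O3-C8 distance of 1.37 Å at the product end of the path. The transition state has an O3-C8 distance of 1.71 Å at the transition state. The forecast of 1.95 Å for O3-C8 was 0.24 Å too long.

Now the bond being lost. Its starting point is an O9-C8 distance of 1.37 Å at the reactant end of the path. The transition state has an O9-C8 distance of 1.70 Å at the transition state. The forecast of 1.85 Å for O9-C8 was 0.15 Å too long, which counts as a hit. I set the two side by side. O3-C8 at the transition state, 1.71 Å, and O9-C8, 1.70 Å, are about the same.

How far have the bonds come? By bond order is meant the Wiberg bond order in the IAO basis, by charge the IAO charge, at B3LYP-D3(BJ)/def2-SVP. At C8 I read a bond order of 0.51 for O3-C8 at the transition state and a bond order of 0.51 for O9-C8. In the backbone I read a bond order of 1.34 for C1-C7 and a bond order of 1.42 for C2-O9. Beside them stand a bond order of 1.40 for O3-C1 and a bond order of 1.40 for C7-C2. I check the motion too. O3-C8 makes up 47% of the stretching of the two forming and breaking bonds in the imaginary mode, and O9-C8 makes up 53% of the stretching of the two forming and breaking bonds in the imaginary mode. Now the progress of each bond. O3-C8 stands at 50% of its change in bond order at the transition state, and O9-C8 stands at 49% of its change in bond order. The two forming and breaking bonds have made 50% of their change in bond order on average. The blind forecast that the transition state would be central holds: this is a central transition state.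

Charges come next, atom by atom. At O3 I compare -0.41 e on O3 at the reactant end of the path with -0.37 e on O3 at the transition state. At O9 I compare -0.31 e on O9 at the reactant end of the path with -0.35 e on O9 at the transition state. At C8 I compare 0.42 e on C8 at the reactant end of the path with 0.42 e on C8 at the transition state.

Now the energy. I need one convention before any height. What follows is electronic energy at ωB97M-V/def2-TZVP on geometries from B3LYP-D3(BJ)/def2-SVP in the gas phase wherever nothing else is named, with each barrier counted from the reactant at its lowest located minimum. What separates the two sides? The calculation has a reaction energy in electronic energy between the separate, relaxed molecules of the two sides at ωB97M-V/def2-TZVP//B3LYP-D3(BJ)/def2-SVP in the gas phase that comes to 2.7 kcal/mol. Does the medium shift the climb? Going from the gas phase to the SMD (solvation model based on density) continuum model of acetonitrile at B3LYP-D3(BJ)/def2-SVP, in electronic energy, moves the barrier, counted from the reactant at its lowest located minimum, by 0.8 kcal/mol, which counts as about the same. Going from the gas phase to the SMD (solvation model based on density) continuum model of toluene at B3LYP-D3(BJ)/def2-SVP, in electronic energy, moves the barrier, counted from the reactant at its lowest located minimum, by 0.8 kcal/mol, which counts as about the same. One question remains, the height itself. The barrier in electronic energy above the reactant at its lowest located minimum in the gas phase, always with the saddle point and the minima on both sides as optimised at B3LYP-D3(BJ)/def2-SVP, comes to 14.5 kcal/mol at B3LYP-D3(BJ)/def2-SVP, 14.9 kcal/mol at B3LYP/6-31G(d), 14.3 kcal/mol at B3LYP-D3(BJ)/6-31G(d), 14.0 kcal/mol at PBE0-D3(BJ)/def2-SVP and 15.9 kcal/mol at ωB97M-V/def2-TZVP. The blind forecast of 28.0 kcal/mol for the barrier in electronic energy above the reactant at its lowest located minimum at ωB97M-V/def2-TZVP//B3LYP-D3(BJ)/def2-SVP in the gas phase was 12.1 kcal/mol too high.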